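What has to happen to the atoms in `C[C:2]#[N+:8][O-:5].C/[CH:1]=[N:6]/c1ccccc1>>C[C:2]1=[N:8][O:5][C@H:1](C)[N:6]1c1ccccc1`, and what barrier does this step have?

As drawn, from left to right, this step is a 1,3-dipolar cycloaddition of a nitrile oxide to an imine.

Two bonds form: C2-N6 and O5-C1. Two bonds already present change as well: C2-N8 drops to a double bond, and N6-C1 drops to a single bond.

Now look at where those atoms sit. One partner is acetonitrile oxide, a chain of three heavy atoms running C2, N8, O5, with a methyl group on C2. C2 is drawn triple-bonded to N8, N8 carries a formal positive charge, and O5 carries a formal negative charge. The two ends of that chain are C2 and O5, so these are the atoms that take up the new bonds.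

The other partner is an imine, with its double bond between C1 and N6. C1 bears a methyl group and a hydrogen, and N6 bears a phenyl group. The pairing is carbon to nitrogen at one end, C2 with N6, and oxygen to carbon at the other, O5 with C1. At the saddle point, the reacting atoms C2, N8, O5, C1 and N6 form a ring of five atoms.

The product has a new ring of five atoms, and its drawn structure carries neither formal charge. C1 is now a stereocentre, bearing O5, N6, its methyl group and its hydrogen. N6 now bears C1, C2 and the phenyl group.

Both barriers are electronic energies in the gas phase, counted from the separated molecules, on geometries from B3LYP-D3(BJ)/def2-SVP. This step's barrier is 5.5 kcal/mol at B3LYP-D3(BJ)/def2-SVP and 8.8 kcal/mol at ωB97M-V/def2-TZVP: it moves by +3.3 kcal/mol. Eight of ten of the 50 steps of its class computed alike show a move between +3.3 kcal/mol and +5.4 kcal/mol, with a median of +4.3 kcal/mol: this step lies at the lower edge of that span. In eight of ten or more of these steps the class's median, added to the barrier at B3LYP-D3(BJ)/def2-SVP, gave the barrier at ωB97M-V/def2-TZVP to within 1.1 kcal/mol: on a next step of the class computed alike allow for that much. For this step the sum is 9.8 kcal/mol and the barrier at ωB97M-V/def2-TZVP 8.8 kcal/mol: 1.0 kcal/mol apart, within the allowance; taken as it is, the barrier at B3LYP-D3(BJ)/def2-SVP misses that at ωB97M-V/def2-TZVP by 3.3 kcal/mol; this step is one of the 50 steps counted.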